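The step as drawn joins two molecules: `O=[C:9]=[C:7](F)F.CC(C)([N+](=O)[O-])[C:4]#[CH:8]>>CC(C)([N+](=O)[O-])[C:4]1=[CH:8][C:7](F)(F)[C:9]1=O`. C7 bears two fluorine atoms and is doubly bonded to C9, which also carries the oxygen. C8 is the terminal carbon of the triple bond and carries its hydrogen. C4, at the other end of that triple bond, bears a carbon with two methyl groups and a nitro group. The two new bonds are C7-C8 and C9-C4. The product holds a four-membered ring with a carbonyl group in it.

As drawn, from left to right, this step is a [2+2] cycloaddition of a ketene with an alkyne to a cyclobutenone.

How high is the saddle point between these structures? In which kind of energy is that height stated, and from which starting point? What becomes of the number when either choice is changed? One saddle point stands behind every barrier in this discussion; what varies is the way the count is made.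

The level is ωB97M-V/def2-TZVP//B3LYP-D3(BJ)/def2-SVP in the gas phase, the energies are given in electronic energy and a barrier is counted from the separated molecules, unless something else is named. In that convention the step has an 8.2 kcal/mol barrier at ωB97M-V/def2-TZVP//B3LYP-D3(BJ)/def2-SVP in the gas phase, in electronic energy, above the separated molecules. Next in the sequence of energies comes an 8.5 kcal/mol barrier at ωB97M-V/def2-TZVP//B3LYP-D3(BJ)/def2-SVP in the gas phase, in electronic energy with zero-point energy, above the separated molecules. Then comes an 8.2 kcal/mol barrier at ωB97M-V/def2-TZVP//B3LYP-D3(BJ)/def2-SVP in the gas phase, in enthalpy, above the separated molecules.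

The next quantity is the one that enters the rate constant in transition-state theory: the work of reaching the saddle point at fixed temperature and pressure. On this scale the calculation arrives at a 20.5 kcal/mol barrier at ωB97M-V/def2-TZVP//B3LYP-D3(BJ)/def2-SVP in the gas phase, in free energy (harmonic, 1 atm), above the separated molecules. What does the treatment of the low modes do to that figure? Here the step shows a 21.5 kcal/mol barrier at ωB97M-V/def2-TZVP//B3LYP-D3(BJ)/def2-SVP in the gas phase, in free energy (low modes after Grimme, 1 atm), above the separated molecules. The standard state is the remaining choice, and it brings an 18.6 kcal/mol barrier at ωB97M-V/def2-TZVP//B3LYP-D3(BJ)/def2-SVP in the gas phase, in free energy (harmonic, 1 M), above the separated molecules and a 19.6 kcal/mol barrier at ωB97M-V/def2-TZVP//B3LYP-D3(BJ)/def2-SVP in the gas phase, in free energy (low modes after Grimme, 1 M), above the separated molecules.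

All these figures start from the separated molecules. Where else can the count begin? The two partners also form a complex, and that minimum at the reactant end of the path is a starting point of its own. The step then has a 10.9 kcal/mol barrier at ωB97M-V/def2-TZVP//B3LYP-D3(BJ)/def2-SVP in the gas phase, in electronic energy, above the complex of the two partners. Beside it stand a 10.7 kcal/mol barrier at ωB97M-V/def2-TZVP//B3LYP-D3(BJ)/def2-SVP in the gas phase, in electronic energy with zero-point energy, above the complex of the two partners and a 9.7 kcal/mol barrier at ωB97M-V/def2-TZVP//B3LYP-D3(BJ)/def2-SVP in the gas phase, in enthalpy, above the complex of the two partners. Next stand a 13.8 kcal/mol barrier at ωB97M-V/def2-TZVP//B3LYP-D3(BJ)/def2-SVP in the gas phase, in free energy (harmonic, 1 atm), above the complex of the two partners and a 12.4 kcal/mol barrier at ωB97M-V/def2-TZVP//B3LYP-D3(BJ)/def2-SVP in the gas phase, in free energy (low modes after Grimme, 1 atm), above the complex of the two partners.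

How far apart do the two zeros lie? Counted from the complex of the two partners the barrier in electronic energy at B3LYP-D3(BJ)/def2-SVP in the gas phase is 4.9 kcal/mol higher than counted from the separated molecules. One caution: in a basis of this size each partner borrows the other's basis functions once the two are close, which lowers the complex and the transition state by a few kcal/mol against the separated molecules (basis-set superposition).

Where does the step lead? It ends at the ring on the right of the drawing. The step has a -70.8 kcal/mol reaction energy at B3LYP-D3(BJ)/def2-SVP in the gas phase, in electronic energy, between the minima at the two ends of the path. The step also has a -72.8 kcal/mol reaction energy at ωB97M-V/def2-TZVP//B3LYP-D3(BJ)/def2-SVP in the gas phase, in electronic energy, between the minima at the two ends of the path.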